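Which bonds change in the step `O=c1o[cH:7][cH:8][cH:9][c:6]1C(F)(F)F.CO[C:2]#[CH:1]>>CO[C:2]1=[CH:1][C@@:6]2(C(F)(F)F)C(=O)O[C@@H:7]1[CH:8]=[CH:9]2`, and how high is its barrier? As drawn, from left to right, this step is a Diels-Alder reaction of a 2-pyrone with an alkyne. C6-C1 and C7-C2 have to be made, and no bond breaks in the drawn structures. The remaining changes lie in the bonds that are already there. C6-C9 drops to a single bond. C8-C7 drops to a single bond. C9-C8 rises to a double bond. C1-C2, a triple bond in the alkyne, drops to a double bond.

The pyrone is a six-membered ring of five carbons and one oxygen. Going round from the carbonyl carbon, the ring runs through the ring oxygen, then C7, C8, C9 and C6, and closes back on the carbonyl carbon. C6 carries the trifluoromethyl group and has no hydrogen. C7 carries a hydrogen and is bonded to the ring oxygen. C8 and C9 each carry a hydrogen. In the alkyne, C2 carries the methoxy group through its oxygen, and C1 is the terminal carbon with one hydrogen.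

The pairing of the ends is fixed as drawn: C1, the end with the hydrogen, is joined to C6, and C2, the end with the methoxy group, is joined to C7. The product is bicyclic. A new six-membered carbon ring runs through C6, C1, C2, C7, C8 and C9, and the lactone unit bridges C6 and C7. C6 now bears four carbons, and C7 bears C2, C8, the ring oxygen and a hydrogen.

The geometries come from B3LYP-D3(BJ)/def2-SVP; the barriers, electronic energies in the gas phase, count from the separated molecules. At B3LYP-D3(BJ)/def2-SVP this step's barrier is 16.6 kcal/mol, at B3LYP-D3(BJ)/def2-TZVP 20.6 kcal/mol: a move by +4.0 kcal/mol. Of its class 163 steps are computed alike: for them that move has a median of +3.7 kcal/mol, and eight of ten lie between +2.9 kcal/mol and +4.6 kcal/mol: this step lies inside that span. The barrier at B3LYP-D3(BJ)/def2-SVP with the class's median added came within 0.9 kcal/mol of the barrier at B3LYP-D3(BJ)/def2-TZVP in eight of ten or more of these steps: allow for as much on a next step of the class. On this step itself 16.6 kcal/mol with the median added gives 20.3 kcal/mol, 0.3 kcal/mol from the 20.6 kcal/mol at B3LYP-D3(BJ)/def2-TZVP: within that allowance; without the median added the miss is 4.0 kcal/mol; this step is one of the 163 steps counted.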